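Take nothing on trust and begin with what is drawn: `O=c1o[cH:8][cH:7][cH:9][cH:1]1.C/[CH:3]=[CH:2]/C=O>>C[C@@H:3]1[C@@H:1]2C(=O)O[C@@H:8]([CH:7]=[CH:9]2)[C@H:2]1C=O`. In the six-membered ring of `O=c1[cH:1][cH:9][cH:7][cH:8]o1`, C8 sits next to the ring oxygen and C1 sits next to the ring carbonyl group, while C7 and C9 between them carry only hydrogen. In `C/[CH:3]=[CH:2]/C=O`, C2 carries the aldehyde group and C3 carries the methyl group. The step drawn here, read from left to right, is a Diels-Alder reaction of a 2-pyrone with an alkene. C1-C3 and C8-C2 are the two bonds that form, and no bond breaks. C3-C2 drops to a single bond and C9-C7 rises to a double bond. In the drawn product, the carbonyl group and the ring oxygen remain as a bridge between C1 and C8.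

What should these structures promise? The forecaster reasoned, mistakenly, that the ring oxygen would make C8 the more nucleophilic end of the diene and that the neighbouring carbonyl group would make C1 the less nucleophilic end; in fact C1 is the more nucleophilic end. It reasoned, also mistakenly, that the aldehyde group would make C2 the electron-poor end of the alkene and that the methyl group would make C3 the richer end; the aldehyde group makes the far carbon, C3, the electron-poor end. The forecaster expected the richest end to pair with the poorest, so on those mistaken premises C8-C2 should change before C1-C3. The forecaster judged that the transition state would be central. The path should run in one stage through a single transition state, with no intermediate on the way. The forecaster reasoned that the ring would lose some delocalization on the way, and it expected a barrier to match.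

Now to test all this against the calculation. The level is B3LYP-D3(BJ)/def2-SVP in the gas phase, the energies are given in electronic energy and a barrier is counted from the complex of the two partners, unless something else is named. By bond order is meant the Wiberg bond order in the IAO basis.

What separates C1 from C3, and C8 from C2, at a point on the climb? At 25% of the stretch of the path in which the bonds change, the electronic energy at B3LYP-D3(BJ)/def2-SVP in the gas phase is 16.8 kcal/mol above the complex of the two partners, with C1-C3 at 2.38 Å (bond order 0.18), C8-C2 at 2.50 Å (0.12).

Where does the transition state lie? 50% of the stretch of the path in which the bonds change lies before the transition state. The blind forecast that the transition state would be central holds: early or late is judged here by the bond orders: on average the two forming bonds have come 42% of their way at the transition state (early under 40%, late over 60%), which makes it central; the place on the way, in per cent of the stretch, is a second measure.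

And how high does it stand? The calculation gives a 24.1 kcal/mol barrier above the complex of the two partners, in electronic energy at ωB97M-V/def2-TZVP//B3LYP-D3(BJ)/def2-SVP in the gas phase. The path itself shows a 22.4 kcal/mol barrier above the complex of the two partners, in electronic energy at B3LYP-D3(BJ)/def2-SVP in the gas phase. The blind forecast of 21.0 kcal/mol for the barrier in electronic energy above the complex of the two partners at B3LYP-D3(BJ)/def2-SVP in the gas phase was 1.4 kcal/mol too low, which counts as a hit.

Do C1-C3 and C8-C2 change together or one after the other? C1-C3 is half changed at 52% of the stretch of the path in which the bonds change, and C8-C2 is half changed at 59% of that stretch. As for the sequence, the blind forecast that C8-C2 would change before C1-C3 along the path has the numbers leaning against it: they put C1-C3 ahead, though not by enough on every measure for a firm call.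

What have C1-C3 and C8-C2 become beyond the barrier? At 76% of the stretch of the path in which the bonds change, the electronic energy at B3LYP-D3(BJ)/def2-SVP in the gas phase is 11.6 kcal/mol above the complex of the two partners, with C1-C3 at 1.81 Å (bond order 0.78), C8-C2 at 1.97 Å (0.68). The path goes on beyond the point at 76% of that stretch: the energy there is still 24.0 kcal/mol above the minimum at the product end of the path. The whole step has a reaction energy that comes to -12.4 kcal/mol between the minima at the two ends of the path, in electronic energy at B3LYP-D3(BJ)/def2-SVP in the gas phase.

How many stages does the path have? The blind forecast that the path would run in one stage holds: the path runs in one stage. B3LYP-D3(BJ)/def2-SVP puts this step's reaction energy too high: on the same geometries ωB97M-V/def2-TZVP gives -20.6 kcal/mol.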